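`Clc1ccccc1[C@H:3]([CH:9]=[CH2:8])[S:1][C:2]#[N:6]`

C3 bears a benzene ring with a chlorine beside the point of attachment, a vinyl group made of C9 and C8, and S1, which carries the cyano group of C2 and N6: `Clc1ccccc1[C@H:3]([CH:9]=[CH2:8])[S:1][C:2]#[N:6]>>Clc1ccccc1/[CH:3]=[CH:9]/[CH2:8][N:6]=[C:2]=[S:1]`. The atoms C8, C9, C3, S1, C2 and N6 form an open chain, and N6 and C8 are its two ends.

What must change to reach the product? N6-C8 forms and S1-C3 breaks. C3-C9 rises to a double bond, and C9-C8 drops to a single bond. C2-S1 rises to a double bond, and the triple bond N6-C2 becomes a double bond. The step drawn here, read from left to right, is a [3,3]-sigmatropic rearrangement of an allylic cyanate or thiocyanate to an isocyanate or isothiocyanate.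

Where was the geometry found? The saddle point and the minima on both sides were optimised at B3LYP-D3(BJ)/def2-SVP in the gas phase, and at the saddle point the reacting atoms form a ring of six atoms. Every other level is a single point on those structures.

How high is the barrier at each level, and how far do the numbers lie apart? For this text, barriers are counted from the reactant at its lowest located minimum; unless something else is named they are given in electronic energy, in the gas phase, at B3LYP-D3(BJ)/def2-SVP. The optimisation level itself arrives at a barrier above the reactant at its lowest located minimum, in electronic energy at B3LYP-D3(BJ)/def2-SVP in the gas phase that comes to 12.8 kcal/mol.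

The first single point leaves out the dispersion term and brings a barrier above the reactant at its lowest located minimum, in electronic energy at B3LYP/def2-SVP//B3LYP-D3(BJ)/def2-SVP in the gas phase that comes to 13.0 kcal/mol. A change of basis set brings a barrier above the reactant at its lowest located minimum, in electronic energy at B3LYP-D3(BJ)/def2-TZVP//B3LYP-D3(BJ)/def2-SVP in the gas phase that comes to 13.5 kcal/mol. A second functional on the original basis set brings a barrier above the reactant at its lowest located minimum, in electronic energy at PBE0-D3(BJ)/def2-SVP//B3LYP-D3(BJ)/def2-SVP in the gas phase that comes to 16.5 kcal/mol. The same functional on the other basis set brings a barrier above the reactant at its lowest located minimum, in electronic energy at PBE0-D3(BJ)/def2-TZVP//B3LYP-D3(BJ)/def2-SVP in the gas phase that comes to 17.2 kcal/mol. A third functional, with a basis set of its own, brings a barrier above the reactant at its lowest located minimum, in electronic energy at M06-2X/6-311+G(d,p)//B3LYP-D3(BJ)/def2-SVP in the gas phase that comes to 21.8 kcal/mol.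

What separates the two ends of the step? The optimisation level arrives at a reaction energy between the reactant and the product, each at its lowest located minimum, in electronic energy at B3LYP-D3(BJ)/def2-SVP in the gas phase that comes to -15.8 kcal/mol. Beside it stand a reaction energy between the reactant and the product, each at its lowest located minimum, in electronic energy at B3LYP/def2-SVP//B3LYP-D3(BJ)/def2-SVP in the gas phase that comes to -19.4 kcal/mol and a reaction energy between the reactant and the product, each at its lowest located minimum, in electronic energy at B3LYP-D3(BJ)/def2-TZVP//B3LYP-D3(BJ)/def2-SVP in the gas phase that comes to -10.8 kcal/mol. Next come a reaction energy between the reactant and the product, each at its lowest located minimum, in electronic energy at PBE0-D3(BJ)/def2-SVP//B3LYP-D3(BJ)/def2-SVP in the gas phase that comes to -17.4 kcal/mol and a reaction energy between the reactant and the product, each at its lowest located minimum, in electronic energy at PBE0-D3(BJ)/def2-TZVP//B3LYP-D3(BJ)/def2-SVP in the gas phase that comes to -12.6 kcal/mol. The third functional closes the series with a reaction energy between the reactant and the product, each at its lowest located minimum, in electronic energy at M06-2X/6-311+G(d,p)//B3LYP-D3(BJ)/def2-SVP in the gas phase that comes to -8.9 kcal/mol.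

How does each barrier stand against that of the optimisation level? For the dispersion term, at B3LYP-D3(BJ)/def2-SVP, in electronic energy, the D3(BJ) dispersion term moves the barrier, counted from the reactant at its lowest located minimum, by 0.2 kcal/mol, which counts as about the same. For the change of basis set, from B3LYP-D3(BJ)/def2-SVP to B3LYP-D3(BJ)/def2-TZVP//B3LYP-D3(BJ)/def2-SVP the barrier, counted from the reactant at its lowest located minimum, moves by 0.7 kcal/mol, which counts as about the same; both barriers are in electronic energy in the gas phase. For the second functional, from B3LYP-D3(BJ)/def2-SVP to PBE0-D3(BJ)/def2-SVP//B3LYP-D3(BJ)/def2-SVP the barrier, counted from the reactant at its lowest located minimum, rises by 3.7 kcal/mol; both barriers are in electronic energy in the gas phase. With its other basis set, from B3LYP-D3(BJ)/def2-SVP to PBE0-D3(BJ)/def2-TZVP//B3LYP-D3(BJ)/def2-SVP the barrier, counted from the reactant at its lowest located minimum, rises by 4.4 kcal/mol; both barriers are in electronic energy in the gas phase. For the third functional, from B3LYP-D3(BJ)/def2-SVP to M06-2X/6-311+G(d,p)//B3LYP-D3(BJ)/def2-SVP the barrier, counted from the reactant at its lowest located minimum, rises by 9.0 kcal/mol; both barriers are in electronic energy in the gas phase.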